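Notes to self, reading the drawing first: `C[N+:1](=[CH2:8])[C-:2](C#N)[C:9](C)=[O:5]>>C[N:1]1[CH2:8][O:5][C:9](C)=[C:2]1C#N`. As drawn, from left to right, this step is a ring closure of an acyl azomethine ylide to a 4-oxazoline. In the reactant, N1 carries a formal plus charge and a methyl group, and C2 next to it carries a formal minus charge and the cyano group. C8 is the methylene end on N1, double-bonded to it. O5 is the carbonyl oxygen of the acetyl group on C2, and C9 is that group's carbonyl carbon, with a methyl group of its own. The product is a five-membered ring, drawn with no formal charges. New on the product side is C8-O5, joining the methylene end to the carbonyl oxygen. Nothing comes apart: every atom pair bonded in the reactant stays bonded in the product. N1-C8 drops to a single bond. C9-O5 drops to a single bond as well. C2-C9 rises to a double bond, and that is the one double bond in the ring. Each reaction energy is the difference between the reactant and the product, each at its lowest located minimum: what the product side has, less what the reactant side has; throughout this class one molecule becomes another; the level is B3LYP-D3(BJ)/def2-SVP in the gas phase, for geometries and harmonic frequencies too. For this step the calculation gives a reaction energy of -3.0 kcal/mol in electronic energy and of -1.8 kcal/mol with zero-point energy: its correction is +1.2 kcal/mol. Zero-point energy is what vibrations hold even at absolute zero, and the correction is its change from the reactant side to the product side; no molecule is gained or lost here, so the correction reflects stiffer or softer vibrations, not more or fewer of them. Over 17,607 computed steps of every class in which one molecule becomes another (up to 26 non-hydrogen atoms), the corrections centre on a median of 0.0 kcal/mol, with four in five between -0.9 kcal/mol and +1.9 kcal/mol; so the rule by the count of molecules reads, for a step of no known class: its electronic reaction energy unchanged, with 1.9 kcal/mol as the margin. Taken by itself, this class has 55 counted steps with a median correction of +1.1 kcal/mol, and +0.9 kcal/mol to +1.3 kcal/mol holds four in five; this step lies inside that range. On a further step of the class the estimate of the reaction energy with zero-point energy is its electronic reaction energy plus 1.1 kcal/mol, with a margin of 0.2 kcal/mol (how far that range reaches from its median: at least four in five of the counted steps stay within that margin); both margins are on the correction between the two kinds of energy, neither on the level's own error. This step by the count of molecules: -3.0 kcal/mol unchanged, against -1.8 kcal/mol from the calculation, a gap of 1.2 kcal/mol, inside the count's margin of 1.9 kcal/mol. By the class's median, -3.0 kcal/mol plus 1.1 kcal/mol, the estimate for this step is -1.9 kcal/mol: a gap of 0.1 kcal/mol to the computed -1.8 kcal/mol, inside the class's margin of 0.2 kcal/mol; of the two the class's rule lands nearer.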